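`F[C:3]([CH:4]=[CH2:7])=[CH2:9].C[N:8]=[O:5]`

Bonds to make: C9-N8 forms, joining the methylene carbon C9 to the nitrogen N8, and C7-O5 forms, joining the methylene carbon C7 to the oxygen O5. No bond breaks outright; everything else is a change of bond order. C3-C4 rises to a double bond, C9-C3 drops to a single bond, C4-C7 drops to a single bond, and N8-O5 drops to a single bond. The whole reaction as labelled: `F[C:3]([CH:4]=[CH2:7])=[CH2:9].C[N:8]=[O:5]>>C[N:8]1[CH2:9][C:3](F)=[CH:4][CH2:7][O:5]1`.

Now the molecules. The carbon component is `C=CC(=C)F`, labelled `F[C:3]([CH:4]=[CH2:7])=[CH2:9]`, a fluorinated butadiene. Its chain runs C9, C3, C4, C7. Both ends, C9 and C7, are methylene groups. C3 is an inner carbon; it carries the fluorine and no hydrogen, and it stands directly next to C9. C4, the other inner carbon, carries one hydrogen and stands next to C7.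

The other component is `CN=O`, labelled `C[N:8]=[O:5]`, which is nitrosomethane. A methyl group sits on N8, and O5 is a terminal oxygen bonded to N8 alone.

The product is `CN1CC(F)=CCO1`, labelled `C[N:8]1[CH2:9][C:3](F)=[CH:4][CH2:7][O:5]1`, a dihydro-oxazine. Going round its six-membered ring: O5, N8, C9, C3, C4, C7, and back to O5. Nitrogen and oxygen are neighbours in the ring. The methyl group stays on N8, which is now bonded to O5, C9 and that methyl carbon. The fluorine stays on C3, now an alkene carbon of the ring, beside the ring methylene C9. C4 keeps its hydrogen and is the other alkene carbon, beside the ring methylene C7. So, as drawn, the nitrogen ends up on the methylene next to the fluorine-bearing carbon, and the oxygen on the methylene next to the carbon with the hydrogen.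

As drawn, this reaction is a hetero-Diels-Alder reaction of a diene with a heterodienophile; a card of that class is counted over 54 such reactions that we have computed ourselves, each with a path that joins its two ends; all of them are computed here along the path that takes the exo approach, form pairings other than those of a cyclopentadiene, a furan, butadiene or a 1-substituted open-chain diene with an aliphatic aldehyde, and have 7 to 10 non-hydrogen atoms in all. A barrier counts from the separated molecules; all energies are electronic, at ωB97M-V/def2-TZVP//B3LYP-D3(BJ)/def2-SVP in the gas phase. The card's median barrier is 22.3 kcal/mol, and eight of ten of its barriers lie between 19.9 kcal/mol and 29.4 kcal/mol. As an estimate for a member left out, the median of the others has a mean absolute error of 2.8 kcal/mol; for 52% of the members it lies within two kcal/mol. Left out in its turn, this reaction is given 22.3 kcal/mol. Calculated, the barrier is 23.0 kcal/mol. This barrier lies inside the span in which eight of ten of the card's barriers lie. The estimate missed by 0.7 kcal/mol, too low; that is smaller than the card's mean error of 2.8 kcal/mol. At the saddle point, for C9-N8 eight of ten of the card's reactions have 1.74 Å to 2.08 Å, the card estimates 1.95 Å, and the calculation gives 1.93 Å; for C7-O5 eight of ten of the card's reactions have 2.00 Å to 2.30 Å, the card estimates 2.19 Å, and the calculation gives 2.25 Å. By how far its bonds have changed, this is an early transition state.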